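Which bonds have to be made and broken, and between which labelled atoms, in `Br[C:3]([CH:1]=[CH2:7])=[CH2:9].CC(C)(C)[C:8](c1ccccc1)=[S:2]>>CC(C)(C)[C@:8]1(c2ccccc2)[CH2:9][C:3](Br)=[CH:1][CH2:7][S:2]1`? The step drawn here, read from left to right, is a hetero-Diels-Alder reaction of a diene with a thiocarbonyl compound.

Two bonds are new on the product side: C9-C8 and C7-S2. No two atoms bonded on the left side stand apart on the right side; what is gone is the second bond of three double bonds. C9-C3 drops to a single bond, C1-C7 drops to a single bond, and C8-S2 drops to a single bond. C3-C1 rises to a double bond.

What is the diene? The molecule `[CH2:7]=[CH:1][C:3](=[CH2:9])Br` is a butadiene with a bromine atom on an inner carbon. Its four-carbon chain runs C9, C3, C1, C7, and the bromine stands on C3, while C1 bears one hydrogen.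

What is its partner? The molecule `CC(C)(C)[C:8](=[S:2])c1ccccc1` is a thioketone, with the sulfur atom S2 on the thiocarbonyl carbon C8.

What sits at the four atoms that take the new bonds? C9 and C7 are methylene ends, each with two hydrogens. C8 carries a tert-butyl group and a phenyl ring, and S2 has C8 as its one neighbour.

What comes out? The product `CC(C)(C)[C@:8]1(c2ccccc2)[CH2:9][C:3](Br)=[CH:1][CH2:7][S:2]1` is a dihydrothiopyran, a six-membered ring of five carbons and one sulfur. In it, C9 stands between C8 and C3, and C7 stands between C1 and S2. C8 now bears four different groups, the tert-butyl group, the phenyl ring, S2 and C9, and is drawn with one configuration. The ring double bond joins C1 to the bromine-bearing C3.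

The two levels differ in how the energy is computed, not in the structures: the geometries are those of B3LYP-D3(BJ)/def2-SVP; the energies are electronic, in the gas phase; reaction energies are differences between the separate, relaxed molecules of the two sides.

This step's reaction energy is -38.5 kcal/mol at M06-2X/def2-TZVP and -41.3 kcal/mol at ωB97M-V/def2-TZVP, a shift of -2.8 kcal/mol.

Within the class, over 160 counted steps, the same change of level shifts the reaction energy by -2.8 kcal/mol in the median, by -4.3 kcal/mol to -1.4 kcal/mol in eight of ten; this step, one of those counted, lies inside that span.

For a further step in this class, the class's rule gives that step's reaction energy at ωB97M-V/def2-TZVP as the one at M06-2X/def2-TZVP less 2.8 kcal/mol, allowing 1.5 kcal/mol, that span's farthest reach from its median; what the margin covers is the shift's spread among the counted steps, not the error of either level; 1.5 kcal/mol of margin on a median of 2.8 kcal/mol is more than half: what carries to a further step is the direction of the shift more than its size.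

Worked on this step, -38.5 kcal/mol less 2.8 kcal/mol makes -41.3 kcal/mol: the value at ωB97M-V/def2-TZVP, to the tenth; the rule aside, 2.8 kcal/mol separates the value at M06-2X/def2-TZVP from the value at ωB97M-V/def2-TZVP.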